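Here is the problem as it is set. The reaction is `C=[CH:4]/[C:8](N)=[C:7](/C)[CH:6]=O>>C[C:7]#[C:8]N.C=[CH:4][CH:6]=O`: one open-chain reactant gives two products. How high is the barrier, and what is the reaction energy? Use this convention.

The RGD1 data set gives the saddle point and the energies: electronic energies at B3LYP-D3/TZVP in the gas phase, each side as the set optimised it, each molecule on its own. Ours, on the set's geometries, are the bond orders (Wiberg, IAO basis) and the IAO charges, at B3LYP-D3(BJ)/def2-SVP. The set assigned the saddle point to this reaction with a trained classifier, and it reports no path followed from it at a DFT level.

Now the solution, and you begin with the drawn structures. Which bonds change? C8-C4 breaks and C7-C6 breaks, while C6-C4 forms as a new bond between the two carbons that leave. C8 keeps its amino group and C7 keeps its methyl group. What kind of transition state follows from that? The four labelled carbons form a ring of four atoms.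

What would you expect before any number? The forecaster reasoned that a four-centre exchange of carbon-carbon bonds should be electronically costly. It reasoned that the amino group could support C8 as its bond to C4 stretches, and that the formyl group could take up electron density. Even so, the forecaster expected a very large barrier, since an alkyne would have to arise inside a tight ring. The forecaster pictured C8-C4 as already well stretched and expected the new C6-C4 contact to be still long.

How high is the climb? The calculation gives a 94.4 kcal/mol barrier above the reactant. On the barrier: the blind forecast of 70.0 kcal/mol for the barrier lies 24.4 kcal/mol under the calculated value.

And the geometry of the ring? The calculation gives 1.69 Å for C6-C4 and 2.09 Å for C8-C4 and 1.55 Å for C7-C6 at the transition state. On the new bond: the forecast of 2.15 Å for C6-C4 is 0.46 Å longer than the calculated value. On the bond from C8 to the vinyl carbon: the forecast of 1.98 Å for C8-C4 is 0.11 Å shorter than the calculated value and counts as a hit.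

How far has each bond changed at the saddle point? In bond order, C6-C4 has made 67% of its change in bond order, and C8-C4 has made 70% of its change in bond order. For the third bond, C7-C6 has made 22% of its change in bond order.

What about the two products against the reactant? The calculation gives a 48.1 kcal/mol reaction energy. For the way back it gives a reverse barrier of 46.3 kcal/mol above the separate products.

Answer: a barrier of 94.4 kcal/mol above the reactant at B3LYP-D3/TZVP; a reaction energy of 48.1 kcal/mol at B3LYP-D3/TZVP.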